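Notes to self on what "the barrier" of this cycloaddition means. Start from the drawings. The diene `CS(=O)(=O)[C:6]([CH:3]=[CH2:9])=[CH2:1]` carries a methylsulfonyl group on C6, the inner carbon next to the terminus C1; C3 and C9 bear hydrogens alone. The dienophile `O=C1OC[CH:2]=[CH:7]1` is a five-membered lactone ring whose double bond is C2-C7, with C7 bonded to the carbonyl carbon and C2 to the ring methylene. C9-C2 forms and C1-C7 forms. C3-C6 rises to a double bond, while C1-C6, C3-C9 and C2-C7 drop to single bonds. The product is `CS(=O)(=O)C1=CC[C@H]2COC(=O)[C@H]2C1`. At the transition state the reacting atoms make a ring of six atoms, and the approach is exo.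

The forecaster reasoned that both partners carry withdrawing groups, so the pairing should be weakened and the climb should be raised against a diene with a donor. It thought the stiff cyclic dienophile would add to the cost. For the reaction energy the forecaster argued that trading two pi bonds for two sigma bonds should release energy, and it expected the fused bicycle and the lost conjugation of the lactone alkene to take some of that back.

Convention for what comes next: the level is ωB97M-V/def2-TZVP//B3LYP-D3(BJ)/def2-SVP in the gas phase and the energies are given in electronic energy, unless something else is named; a barrier is counted from the separated molecules. For the saddle point the calculation finds a 17.4 kcal/mol barrier in electronic energy above the separated molecules at ωB97M-V/def2-TZVP//B3LYP-D3(BJ)/def2-SVP in the gas phase. On the height, the blind forecast of 21.0 kcal/mol for the barrier in electronic energy above the separated molecules at ωB97M-V/def2-TZVP//B3LYP-D3(BJ)/def2-SVP in the gas phase came out 3.6 kcal/mol too high. The two sides are separated by a reaction energy of -48.1 kcal/mol in electronic energy between the separate, relaxed molecules of the two sides at ωB97M-V/def2-TZVP//B3LYP-D3(BJ)/def2-SVP in the gas phase. The blind forecast of -30.0 kcal/mol for the reaction energy in electronic energy between the separate, relaxed molecules of the two sides at ωB97M-V/def2-TZVP//B3LYP-D3(BJ)/def2-SVP in the gas phase came out 18.1 kcal/mol too high.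

Now the kind of energy, one rung at a time. With zero-point energy the same saddle point has a 19.1 kcal/mol barrier in electronic energy with zero-point energy above the separated molecules at ωB97M-V/def2-TZVP//B3LYP-D3(BJ)/def2-SVP in the gas phase. Next rung: an 18.5 kcal/mol barrier in enthalpy above the separated molecules at ωB97M-V/def2-TZVP//B3LYP-D3(BJ)/def2-SVP in the gas phase. Then comes a 31.9 kcal/mol barrier in free energy (harmonic, 1 atm) above the separated molecules at ωB97M-V/def2-TZVP//B3LYP-D3(BJ)/def2-SVP in the gas phase. Reminder on the Grimme treatment: every vibration's entropy is interpolated between harmonic oscillator and free rotor, leaning toward the rotor as the vibration gets softer, while zero-point energy and enthalpy stay harmonic. Treated that way, I get a 32.9 kcal/mol barrier in free energy (low modes after Grimme, 1 atm) above the separated molecules at ωB97M-V/def2-TZVP//B3LYP-D3(BJ)/def2-SVP in the gas phase. Changing the standard state as well leaves a 31.0 kcal/mol barrier in free energy (low modes after Grimme, 1 M) above the separated molecules at ωB97M-V/def2-TZVP//B3LYP-D3(BJ)/def2-SVP in the gas phase.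

Last, the starting point of the count. The two partners form a complex, and from it the calculation has a 25.8 kcal/mol barrier in electronic energy above the complex of the two partners at ωB97M-V/def2-TZVP//B3LYP-D3(BJ)/def2-SVP in the gas phase. The same zero with the Grimme entropies yields a 28.1 kcal/mol barrier in free energy (low modes after Grimme, 1 M) above the complex of the two partners at ωB97M-V/def2-TZVP//B3LYP-D3(BJ)/def2-SVP in the gas phase.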